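How far along its path does the saddle point of this step lie, how does that go with the reaction energy, and where does the step stand among its like?

The answer begins at the reactant end of the path, where no bond has started to change yet, and the reaction as drawn is `[CH3:4][OH:7].c1cc(C[CH:3]=[O:9])ccn1>>[CH2:4]=[O:7].c1cc(C[CH2:3][OH:9])ccn1`. The step drawn here, read from left to right, is an uncatalysed transfer of two hydrogens from an alcohol to a carbonyl group.

Two neutral molecules stand at this end. The alcohol is methanol, `[CH3:4][OH:7]`. Its one carbon, C4, is bonded to O7 and to three hydrogens, among them H4, and O7 carries H7. The carbonyl compound is an aldehyde, `c1cc(C[CH:3]=[O:9])ccn1`. Its carbon C3 is double-bonded to O9 and carries one hydrogen and a methylene group, and O9 carries nothing beyond C3. The methylene group links the aldehyde carbon to a pyridine ring, a six-membered ring with one nitrogen, and it stands on the ring carbon para to that nitrogen. No bond of this ring changes anywhere in the reaction as drawn.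

Now the two sides can be read against each other. H4 starts on C4 and ends on C3. H7 starts on O7 and ends on O9. Two bonds form, H4-C3 and H7-O9, and two break, H4-C4 and O7-H7, all in the same step. C4-O7 rises to a double bond, and C3-O9 drops to a single bond.

The right side then holds formaldehyde, `[CH2:4]=[O:7]`, and a new alcohol, `[OH:9][CH2:3]Cc1ccncc1`, with its hydroxyl group at the end of a two-carbon chain on the pyridine ring. Counted by hydrogens, C4 goes from three to two, C3 from one to two, O7 from one to none, and O9 from none to one. C3 carries its methylene group on both sides, whereas C4 carries no carbon group on either side. No atom bears a formal charge on either side.

Energies are electronic, at B3LYP-D3(BJ)/def2-SVP in the gas phase, counted from the complex of the two partners; how far a bond has come means the share made of its change in Wiberg bond order between the path's two ends. 34.0 kcal/mol is the barrier, +9.0 kcal/mol the reaction energy. At the saddle point H4-C3 measures 1.34 Å (bond order 0.47), H7-O9 measures 1.18 Å (bond order 0.45), H4-C4 measures 1.35 Å (bond order 0.47) and O7-H7 measures 1.21 Å (bond order 0.42). At the saddle point the four forming and breaking bonds have come 51% of their way on the mean; its class, 40 steps computed alike, has a median of 51%, with eight of ten from 47% to 54%: this step lies inside that span. Cut in two at their median reaction energy, +5.8 kcal/mol, these steps part so: the less uphill half has its saddle points at a median of 50%, the other half at 53%: in this class the bonds have come less far at the saddle points of the less uphill steps; this step is of the more uphill half. Over 116 classes computed alike the classes' saddle points lie at a median of 27% in the most downhill third of the classes, by their median reaction energies (-107.7 kcal/mol to -31.9 kcal/mol), of 40% in the middle third and of 51% in the third at the uphill end (-6.0 kcal/mol to +37.8 kcal/mol); this step's class, at +5.8 kcal/mol, stands in the last third; for related steps textbooks know this direction, the more downhill the earlier the saddle point, as the Hammond postulate. Eight of ten or more of the steps of this step's class keep within 4 points of its median; allow for as much on a next step of the class; less far the less uphill that next step is.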